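Question: for the rearrangement `FC(F)(F)[C:5](=[CH2:6])[CH2:8][CH2:9][C:2](C(F)(F)F)=[CH2:4]>>FC(F)(F)[C:5]([CH2:6][CH2:4][C:2](C(F)(F)F)=[CH2:9])=[CH2:8]`, how does the path run from reactant to product, where does the transition state lie, and how high is the barrier?

Start with the structure as drawn. The reactant `C=C(CCC(=C)C(F)(F)F)C(F)(F)F` is a chain of six carbon atoms with a double bond at each end. C5 and C2 are the inner alkene carbons, and each of them carries a trifluoromethyl group. C6 and C4 are the terminal methylene ends. C8 and C9 are the two saturated methylene carbons that link the alkene units. In the step, C6-C4 forms and C8-C9 breaks. C5-C8 rises to a double bond and C9-C2 rises to a double bond, while C6-C5 drops to a single bond and C2-C4 drops to a single bond. The product `C=C(CCC(=C)C(F)(F)F)C(F)(F)F` is the same compound as the reactant. At the transition state the reacting atoms form a ring of six atoms, and its shape is a boat.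

What would one expect from these structures alone? The forecaster reasoned that identical reactant and product make the step thermoneutral, so that the saddle point should sit in the middle of the path. It reasoned that the same symmetry would keep bond breaking and bond making level, with neither bond expected to run in front of the other. The forecaster pictured a symmetric saddle, so that the path should run in one stage with no intermediate. On the height, the forecaster thought that the trifluoromethyl groups pull electron density inductively but would offer no conjugative help to the delocalised ring. It reasoned that the boat arrangement would cost extra energy relative to a chair, and that the two trifluoromethyl groups would add somewhat to that cost.

Now follow the computed path. Two conventions come before the numbers: energies are given in electronic energy at B3LYP-D3(BJ)/def2-SVP in the gas phase, unless something else is named, and a barrier is counted from the minimum at the reactant end of the path, and by bond order is meant the Wiberg bond order in the IAO basis.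

Look at the two ends of the chain and at the central link near the start of the stretch: at 4% of the stretch of the path in which the bonds change the electronic energy at B3LYP-D3(BJ)/def2-SVP in the gas phase is 18.5 kcal/mol above the minimum at the reactant end of the path, with C6-C4 at 2.58 Å (bond order 0.05), C8-C9 at 1.65 Å (0.91).

The next thing to ask is where the top of the profile stands. In the calculation, the transition state lies at 50% of the stretch of the path in which the bonds change. On the position of the saddle point, the blind forecast that the transition state would be central holds: judged by how far the bond changes have come, the transition state is central.

The top of this profile corresponds to a barrier in electronic energy above the minimum at the reactant end of the path at B3LYP-D3(BJ)/def2-SVP in the gas phase that comes to 39.0 kcal/mol. A single-point evaluation on the same geometry yields a barrier in electronic energy above the minimum at the reactant end of the path at ωB97M-V/def2-TZVP//B3LYP-D3(BJ)/def2-SVP in the gas phase that comes to 44.7 kcal/mol. The blind forecast of 41.0 kcal/mol for the barrier in electronic energy above the minimum at the reactant end of the path at B3LYP-D3(BJ)/def2-SVP in the gas phase came out 2.0 kcal/mol too high, which counts as a hit.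

How do the forming and the breaking bond stand to each other along the way? For the new bond, C6-C4 is half changed at 54% of the stretch of the path in which the bonds change, and for the old link, C8-C9 is half changed at 46% of that stretch. As to the sequence, the blind forecast that the two bonds would change together along the path is one that the numbers lean against: they put the breaking of C8-C9 ahead of the forming of C6-C4, though not by enough on every measure for a firm call.

Regarding the number of stages, the forecast that the path would run in one stage holds: the path runs in one stage.

What remains is the product end, where the same two atom pairs are worth inspecting again: at 96% of the stretch of the path in which the bonds change the electronic energy at B3LYP-D3(BJ)/def2-SVP in the gas phase is 18.5 kcal/mol above the minimum at the reactant end of the path, with C6-C4 at 1.65 Å (bond order 0.91), C8-C9 at 2.58 Å (0.05).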